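Start at the reactant end of the path, before any bond has started to change. The step as drawn: `N#C[C@H:8]1[C:3](=O)[CH:9]=[C:1]1C1CC1>>N#C/[CH:8]=[C:1](/C1CC1)[CH:9]=[C:3]=O`. As drawn, from left to right, this step is an electrocyclic ring opening of a cyclobutenone to a vinylketene.

Reactant first, atom by atom. It has a four-membered ring, and going round it the atoms are C8, C3, C9 and C1, with C1 joined back to C8. C3 is the ring's carbonyl carbon: its oxygen is double-bonded to it, and it has single bonds to C8 and C9. C9 carries one hydrogen and is double-bonded to C1. C1 carries no hydrogen; its substituent is the cyclopropyl group. C8 is the saturated ring carbon, with one hydrogen and the cyano group, and it is drawn as a stereocentre of defined configuration.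

Note the substituents at the reacting atoms. The cyano group sits directly on C8, which is one end of the bond that goes. The carbonyl oxygen sits on C3, the other end of that bond. The cyclopropyl group sits on C1, which is bonded to both C8 and C9. C9 has just its hydrogen.

Now the changes, as drawn. C3-C8 breaks, and that opens the ring. No new bond appears between atoms that were unconnected. The other three changes are changes of order: C3-C9 rises to a double bond, C1-C8 rises to a double bond, and C9-C1 drops to a single bond. The carbon-oxygen bond is drawn double on both sides.

Reading the product along the open chain: C8 has its hydrogen and the cyano group and is double-bonded to C1. C1 has the cyclopropyl group and a single bond to C9. C9 has its hydrogen and is double-bonded to C3, and C3 is double-bonded to oxygen, which gives the ketene end. C8 is no stereocentre any more; the C1-C8 double bond is drawn with the cyano group cis to C9. No hydrogen moves, and no atom enters or leaves: reactant and product are isomers.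

Counted from the minimum at the reactant end of the path, the energies are electronic, at B3LYP-D3(BJ)/def2-SVP in the gas phase; how far a bond has come is measured by the share made of its change in Wiberg bond order from end to end of the path. 20.8 kcal/mol is the barrier, -7.4 kcal/mol the reaction energy. At the saddle point C3-C8 measures 2.15 Å (bond order 0.37). The 632 steps of its class, computed alike, have a median of 59% for how far the breaking bond has come at the saddle point, and eight of ten lie between 56% and 63%; here it is 60%: this step lies inside that span. Of these steps the half with a reaction energy of -1.5 kcal/mol or under has its saddle points at a median of 58%, the other half at 60%: in this class the bonds have come less far at the saddle points of the steps with the lower reaction energies; this step is of the half with the lower reaction energies. Taken class by class, 87 classes computed alike: the classes' saddle points lie at a median of 27% in the third with the most downhill median reaction energies (-107.9 kcal/mol to -31.5 kcal/mol), 39% in the middle third, 51% in the third at the uphill end (-9.5 kcal/mol to +39.7 kcal/mol); this step's class, at -1.5 kcal/mol, belongs to the last third; for related steps textbooks know this direction, the more downhill the earlier the saddle point, as the Hammond postulate. Within 4 points of the median of this step's class: there lie eight of ten or more of its steps, and so much a next step of the class has to allow for; less far the lower that next step's reaction energy.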